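At the reactant end of the path stands `[CH2:1]=[N+:8](C)[CH-:7]/[CH:10]=[C:6](\[CH3:9])F`, with H9 as one of the three hydrogens on the methyl carbon C9. In this structure N8 carries a methyl group and a formal positive charge, and it is doubly bonded to the methylene carbon C1. C7, its other chain neighbour, carries the formal negative charge and is joined to C10. C10 is doubly bonded to C6, and C6 bears the fluorine and C9. The reaction as drawn is `C[N+:8](=[CH2:1])[CH-:7]/[CH:10]=[C:6](/F)[CH3:9]>>C[N:8]([CH3:1])/[CH:7]=[CH:10]\[C:6](F)=[CH2:9]`. As drawn, from left to right, this step is a [1,6] shift of hydrogen from a methyl group, cis to the dipole on the far carbon of the vinyl group, to the methylene end of a vinyl azomethine ylide, giving an N-methyl-1-aminodiene.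

Reading the two sides of the drawing against each other, one bond forms and one breaks: H9-C1 forms and H9-C9 breaks. Counting along the chain from C9 through C6, C10, C7 and N8 to C1 gives six atoms, so the hydrogen travels between the two ends of that chain. The drawing also shows changes within the chain. N8-C1 drops to a single bond, and so does C6-C10. C10-C7 rises to a double bond, and so does C9-C6. On the right-hand side the formal charges are gone, C1 is a methyl carbon on N8, and C9 is a methylene end on C6.

To follow this along the path, two conventions are needed. For the energies, unless the sentence names something else, read every energy as electronic energy at B3LYP-D3(BJ)/def2-SVP in the gas phase and every barrier as measured from the minimum at the reactant end of the path. For the bonds, the bond orders are of Wiberg's kind, in the IAO basis and the charges are IAO charges.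

Where along the path does the transition state lie? The transition state is reached at 41% of the stretch of the path in which the bonds change. How high does it stand? The calculation arrives at a barrier that comes to 3.5 kcal/mol in electronic energy above the minimum at the reactant end of the path at B3LYP-D3(BJ)/def2-SVP in the gas phase. Beside it stands a barrier that comes to 6.2 kcal/mol in electronic energy above the minimum at the reactant end of the path at ωB97M-V/def2-TZVP//B3LYP-D3(BJ)/def2-SVP in the gas phase. How far have the bond changes come at that saddle point? Judged by how far the bond changes have come at the transition state, 33% on average (under 40% early, over 60% late), the transition state is early; the per cent of the stretch says where it lies on the way, which is another measure. The path has a single stage.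

The atom to follow from here is H9, between C9 and C1. In the calculation, at 50% of the stretch of the path in which the bonds change, the electronic energy at B3LYP-D3(BJ)/def2-SVP in the gas phase is 2.1 kcal/mol above the minimum at the reactant end of the path, with H9-C1 at 1.40 Å (bond order 0.51), H9-C9 at 1.40 Å (0.43). H9 stays the atom to watch at the next point on the way: at 96% of that stretch the energy is -17.5 kcal/mol, with H9-C1 at 1.10 Å (bond order 0.88), H9-C9 at 1.95 Å (0.06). From the point at 96% of that stretch the energy has 5.7 kcal/mol yet to fall to the minimum at the product end of the path. The step as a whole comes out with a reaction energy that comes to -23.2 kcal/mol in electronic energy between the minima at the two ends of the path at B3LYP-D3(BJ)/def2-SVP in the gas phase.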